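`[OH+]=C(/[CH:7]=[CH:5]/F)/[CH:4]=[CH:2]/Cl`

The bond to make is C5-C2, in the change drawn as `[OH+]=C(/[CH:7]=[CH:5]/F)/[CH:4]=[CH:2]/Cl>>OC1=[CH:4][C@H:2](Cl)[C@@H:5](F)[CH+:7]1`. Nothing has to be broken outright. C5-C7 drops to a single bond, C4-C2 drops to a single bond, and so does the carbon-oxygen double bond. The step drawn here, read from left to right, is a Nazarov cyclisation.

Reading the reactant atom by atom, I find one carbon carrying the hydroxyl group with its plus sign on the oxygen, and two arms hanging from that carbon. One arm runs through C7 to C5, and C5 carries the fluorine. The other arm runs through C4 to C2, and C2 carries the chlorine. The new bond therefore joins the two ends of the arms, the two carbons that hold a halogen.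

The product as drawn has a five-membered ring. Going round it, the ring runs from the hydroxyl carbon through C4, C2 and C5 to C7 and back. In the product the plus sign stands on C7, and the double bond that remains joins C4 to the hydroxyl carbon. C2 and C5 are both drawn as stereocentres there, each with a hydrogen, a halogen and two ring carbons.

That is all the drawing tells me. What I want from the calculation is how high the climb is and where its top lies on the way.

The level is B3LYP-D3(BJ)/def2-SVP in the gas phase and the energies are given in electronic energy, unless something else is named; a barrier is counted from the minimum at the reactant end of the path. By bond order is meant the Wiberg bond order in the IAO basis, by charge the IAO charge.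

The atoms to watch on the way are C5 and C2, the two ends that have to meet. At 3% of the stretch of the path in which the bonds change the electronic energy at B3LYP-D3(BJ)/def2-SVP in the gas phase is 8.5 kcal/mol above the minimum at the reactant end of the path, with C5-C2 at 2.62 Å (bond order 0.07).

At what point of the stretch is C5-C2 half changed? C5-C2 is half changed at 73% of the stretch of the path in which the bonds change.

Where does the transition state lie? The transition state lies at 76% of that stretch.

How high is the climb to it? The calculation finds a barrier of 24.4 kcal/mol in electronic energy above the minimum at the reactant end of the path at B3LYP-D3(BJ)/def2-SVP in the gas phase. A second energy estimate gives a barrier of 21.8 kcal/mol in electronic energy above the minimum at the reactant end of the path at ωB97M-V/def2-TZVP//B3LYP-D3(BJ)/def2-SVP in the gas phase.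

How far has the bond change come at that point? Judged by how far the bond change has come at the transition state, 56% (under 40% early, over 60% late), the transition state is central; the per cent of the stretch says where it lies on the way, which is another measure. Along the path the bonds change in one stage.

Back to C5 and C2, now on the far side of the top of the climb. At 98% of the stretch of the path in which the bonds change the electronic energy at B3LYP-D3(BJ)/def2-SVP in the gas phase is 20.3 kcal/mol above the minimum at the reactant end of the path, with C5-C2 at 1.62 Å (bond order 0.84). The step as drawn carries a 19.2 kcal/mol reaction energy in electronic energy between the minima at the two ends of the path at B3LYP-D3(BJ)/def2-SVP in the gas phase.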